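Right, the structures. The drawing is `CN(C)C(=O)[CH:1]=[N+:8]=[N-:7].c1cc([C:6]#[CH:4])ccn1>>CN(C)C(=O)[C@H:1]1[N:8]=[N:7][C:6](c2ccncc2)=[CH:4]1`. C1 carries the dimethylamide group and one hydrogen, and it is double-bonded to N8, which bears the formal positive charge. N7 sits at the end of that chain and bears the formal negative charge. In the other molecule, C6 carries the pyridine ring, joined at the ring carbon across from the ring nitrogen, and C4 is the terminal carbon with its hydrogen. C4 and C6 share a triple bond. So C1-C4 forms and N7-C6 forms. C1-N8 drops to a single bond, and C4-C6 drops to a double bond. In the product, C1, N8, N7, C6 and C4 make up a five-membered ring. The step drawn here, read from left to right, is a 1,3-dipolar cycloaddition of a diazo compound to an alkyne.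

The saddle point and the minima on both sides were optimised at B3LYP-D3(BJ)/def2-SVP. At the saddle point the reacting atoms form a ring of five atoms, and the carbonyl group on C1 is s-trans. Every other level I use is a single point on those structures. I have two open questions. How high is the barrier at the level of the geometry? How far does that number differ at the other levels?

Unless the sentence names something else, read every energy as electronic energy at B3LYP-D3(BJ)/def2-SVP in the gas phase and every barrier as measured from the separated molecules. For this step the calculation finds a barrier of 14.3 kcal/mol in electronic energy above the separated molecules at B3LYP-D3(BJ)/def2-SVP in the gas phase. The whole step comes with a reaction energy of -50.7 kcal/mol in electronic energy between the separate, relaxed molecules of the two sides at B3LYP-D3(BJ)/def2-SVP in the gas phase. I fix those two numbers as my reference.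

Now I change the basis set and take B3LYP-D3(BJ)/6-31G(d). Here the step has a barrier of 12.4 kcal/mol in electronic energy above the separated molecules at B3LYP-D3(BJ)/6-31G(d)//B3LYP-D3(BJ)/def2-SVP in the gas phase. For the whole step I get a reaction energy of -53.9 kcal/mol in electronic energy between the separate, relaxed molecules of the two sides at B3LYP-D3(BJ)/6-31G(d)//B3LYP-D3(BJ)/def2-SVP in the gas phase. Set against B3LYP-D3(BJ)/def2-SVP, B3LYP-D3(BJ)/6-31G(d)//B3LYP-D3(BJ)/def2-SVP lowers the barrier, counted from the separated molecules, by 1.9 kcal/mol; both barriers are in electronic energy in the gas phase.

What does B3LYP/6-31G(d) give? The saddle point stands at a barrier of 19.4 kcal/mol in electronic energy above the separated molecules at B3LYP/6-31G(d)//B3LYP-D3(BJ)/def2-SVP in the gas phase. The two sides are separated by a reaction energy of -47.1 kcal/mol in electronic energy between the separate, relaxed molecules of the two sides at B3LYP/6-31G(d)//B3LYP-D3(BJ)/def2-SVP in the gas phase. Set against B3LYP-D3(BJ)/def2-SVP, B3LYP/6-31G(d)//B3LYP-D3(BJ)/def2-SVP raises the barrier, counted from the separated molecules, by 5.1 kcal/mol; both barriers are in electronic energy in the gas phase.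

One level remains, ωB97X-D/6-311+G(d,p). The calculation has a barrier of 19.5 kcal/mol in electronic energy above the separated molecules at ωB97X-D/6-311+G(d,p)//B3LYP-D3(BJ)/def2-SVP in the gas phase. Across the whole step stands a reaction energy of -51.7 kcal/mol in electronic energy between the separate, relaxed molecules of the two sides at ωB97X-D/6-311+G(d,p)//B3LYP-D3(BJ)/def2-SVP in the gas phase. Set against B3LYP-D3(BJ)/def2-SVP, ωB97X-D/6-311+G(d,p)//B3LYP-D3(BJ)/def2-SVP raises the barrier, counted from the separated molecules, by 5.2 kcal/mol; both barriers are in electronic energy in the gas phase.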